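A: Two bonds carry the step `c1cc(ccc1[C@H](N)[C:3]([O-:4])=O)C(Nc1c(ccc(c1)-c1cccs1)N)=O.[CH3:1][Cl:8]>>Nc1ccc(cc1NC(c1ccc(cc1)[C@H](N)[C:3]([O:4][CH3:1])=O)=O)-c1sccc1.[Cl-:8]`: O4-C1 forms and C1-Cl8 breaks.

B: Which atoms are those?

A: O4 is the carboxylate oxygen that bears the formal negative charge in the substrate. C1 is the methyl carbon of the chloromethane, and Cl8 appears as chloride in the products. In kind, the step is an SN2 attack on an alkyl halide by a carboxylate.

B: How high is the saddle point, in which kind of energy, and counted from what?

A: Those are separate questions. For the plain figure, counting starts at the separated molecules, in gas-phase electronic energy, where nothing else is named. A neural network potential named OrbMol v2 yielded both geometries and energies.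

B: Then what is that figure?

A: This step has a barrier of 7.5 kcal/mol, in electronic energy, above the separated molecules. The path was followed from a single initial conformer.

B: That is bare electronic energy. The free energy here treats low modes after Grimme. What does that treatment do?

A: Each vibration's entropy lies between that of a harmonic oscillator and that of a free rotor, and the softer the vibration, the closer to the rotor, while zero-point energy and enthalpy stay harmonic.

B: And what does the same saddle point give in that kind of energy?

A: It has a barrier of 18.9 kcal/mol, in free energy (298 K and 1 atm, low modes after Grimme), above the isolated molecules. The barrier from the isolated molecules climbs by 11.4 kcal/mol as free energy is used instead of electronic energy.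

B: Both figures count from the separated molecules. Is there a second zero for the two partners?

A: There is, and the step then has a barrier of 17.7 kcal/mol, in electronic energy, above the two partners' complex. From the complex of the two partners the electronic barrier is 10.2 kcal/mol higher than from the separate molecules. Beside it stands a barrier of 19.2 kcal/mol, in free energy, above the two partners' complex. The potential stands in for ωB97M-V in def2-TZVPD.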